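The bonds to name in `C[C:5](C)([CH2:7]C1CCC1)[N+:4](=[O:1])[O-:2]>>C[C:5](C)=[CH:7]C1CCC1.[N:4](=[O:1])[OH:2]` are three: H7-O2 forms, H7-C7 breaks and C5-N4 breaks. C7-C5 rises to a double bond. C5 carries two methyl groups and the nitro group, while C7 carries H7 and the ring substituent. In the reactant, N4 has the formal positive charge and O2 the formal negative charge. The reactant also holds a four-membered carbon ring, drawn intact among the products. The step drawn here, read from left to right, is a five-centre loss of nitrous acid from a nitroalkane.

How high is the saddle point of this step? One saddle point can carry several barriers, all of them correct. Which kind of energy is being quoted, and from which zero? Unless something else is named, barriers are counted from the reactant at its lowest located minimum and given in electronic energy, in the gas phase, at ωB97M-V/def2-TZVP//B3LYP-D3(BJ)/def2-SVP. The step faces a 46.0 kcal/mol barrier at ωB97M-V/def2-TZVP//B3LYP-D3(BJ)/def2-SVP in the gas phase, in electronic energy, above the reactant at its lowest located minimum.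

What becomes of that number once zero-point energy enters? The molecule now meets a 40.5 kcal/mol barrier at ωB97M-V/def2-TZVP//B3LYP-D3(BJ)/def2-SVP in the gas phase, in electronic energy with zero-point energy, above the reactant at its lowest located minimum. Beside it stands a comparison from the geometry calculation: going from electronic energy to electronic energy with zero-point energy at B3LYP-D3(BJ)/def2-SVP in the gas phase lowers the barrier, counted from the reactant at its lowest located minimum, by 5.5 kcal/mol.

Enthalpy is the next kind to place. The calculation has a 41.0 kcal/mol barrier at ωB97M-V/def2-TZVP//B3LYP-D3(BJ)/def2-SVP in the gas phase, in enthalpy, above the reactant at its lowest located minimum. For the same move, going from electronic energy to enthalpy at B3LYP-D3(BJ)/def2-SVP in the gas phase lowers the barrier, counted from the reactant at its lowest located minimum, by 5.0 kcal/mol.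

And the free energy? Taking the vibrations as harmonic, the step faces a 39.7 kcal/mol barrier at ωB97M-V/def2-TZVP//B3LYP-D3(BJ)/def2-SVP in the gas phase, in free energy (harmonic, 1 atm), above the reactant at its lowest located minimum. In the geometry calculation, going from electronic energy to free energy (harmonic, 1 atm) at B3LYP-D3(BJ)/def2-SVP in the gas phase lowers the barrier, counted from the reactant at its lowest located minimum, by 6.3 kcal/mol.

How are the soft vibrations handled? The treatment after Grimme gives each vibration an entropy between that of a harmonic oscillator and that of a free rotor, the softer the vibration the closer to the rotor, while zero-point energy and enthalpy stay harmonic. Treated this way, the saddle point stands behind a 39.8 kcal/mol barrier at ωB97M-V/def2-TZVP//B3LYP-D3(BJ)/def2-SVP in the gas phase, in free energy (low modes after Grimme, 1 atm), above the reactant at its lowest located minimum. The matching comparison runs: going from electronic energy to free energy (low modes after Grimme, 1 atm) at B3LYP-D3(BJ)/def2-SVP in the gas phase lowers the barrier, counted from the reactant at its lowest located minimum, by 6.2 kcal/mol.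

What does the standard state change? With harmonic vibrations, the molar state gives a 39.7 kcal/mol barrier at ωB97M-V/def2-TZVP//B3LYP-D3(BJ)/def2-SVP in the gas phase, in free energy (harmonic, 1 M), above the reactant at its lowest located minimum. With the Grimme treatment, it gives a 39.8 kcal/mol barrier at ωB97M-V/def2-TZVP//B3LYP-D3(BJ)/def2-SVP in the gas phase, in free energy (low modes after Grimme, 1 M), above the reactant at its lowest located minimum.

From where is all this counted? The barriers so far start from the reactant at its lowest located minimum. The minimum at the reactant end of the path is a starting point of its own. Counted from there, the step faces a 45.8 kcal/mol barrier at ωB97M-V/def2-TZVP//B3LYP-D3(BJ)/def2-SVP in the gas phase, in electronic energy, above the minimum at the reactant end of the path.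

Where does the step lead? It ends at `CC(C)=CC1CCC1` and `O=NO`. The step shows a reaction energy of 17.8 kcal/mol at B3LYP-D3(BJ)/def2-SVP in the gas phase, in electronic energy, between the minima at the two ends of the path. The step has a reaction energy of 15.2 kcal/mol at ωB97M-V/def2-TZVP//B3LYP-D3(BJ)/def2-SVP in the gas phase, in electronic energy, between the minima at the two ends of the path.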